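`[C-:2]#[O+:9].[H]/N=[CH:5]/[NH:6]O`

The forecaster pictured carbon monoxide sliding in sideways over a single carbon-nitrogen bond, with both new bonds made at one carbon. On the page the job is plain: C2 forms new bonds to C5 and N6, and the N6-C5 bond breaks, leaving a carbonyl carbon between the imine carbon and the nitrogen that carries the hydroxyl. The imine and the hydroxyl are drawn the same way on both sides of the arrow. Partner A is `[C-:2]#[O+:9]`, which bears C2 and O9, and partner B is `[H]/N=[CH:5]/[NH:6]O`, which bears C5 and N6.

The forecaster reasoned that the lone pair on N6 would feed the empty orbital on C2. It expected the lone pair on C2 to push onto C5. The forecaster judged that the imine carbon C5 would accept the incoming carbon and that the imine nitrogen would absorb the shifting electrons. Two things should work against the step, in the forecaster's view. The hydroxyl on N6 should weaken that nitrogen as a donor. Delocalisation in the N6-C5 bond would have to be given up. The forecaster argued that an insertion of carbon monoxide would pay back only once the carbonyl was complete. It also expected the three-centre geometry to cost energy. It expected polar help from N6 and the imine to keep the barrier beneath that of insertion into an unpolarised bond. The forecaster pictured the transition state with C2-C5 partly formed and N6-C5 stretched but unbroken. It expected both bond changes to stand near the midpoint and the saddle point to be central.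

Turning to the calculation, along the path the bonds change in one stage. Start with the new carbon-carbon bond, the one a chemist looks for in the product. The optimised product has C2-C5 at 1.50 Å at the product end of the path, and the saddle point has C2-C5 at 1.80 Å at the transition state. The forecast of 2.05 Å for C2-C5 is 0.25 Å longer than the calculated value.

Now the bond that has to go. The path opens with N6-C5 at 1.39 Å at the reactant end of the path, and the saddle point has N6-C5 at 1.70 Å at the transition state. The forecast of 1.80 Å for N6-C5 is 0.10 Å longer than the calculated value and counts as a hit. The third of these bonds comes in with N6-C2 at 1.50 Å, and the product has N6-C2 at 1.34 Å at the product end of the path.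

Next, the price of the step. Barriers are counted from the separated molecules; unless something else is named they are given in electronic energy, in the gas phase, at ωB97M-V/def2-TZVP//B3LYP-D3(BJ)/def2-SVP. The bill can be split by partner: the electronic distortion energy of partner B at B3LYP-D3(BJ)/def2-SVP in the gas phase, 44.7 kcal/mol, is larger than that of partner A, 7.1 kcal/mol. The 7.1 kcal/mol of electronic energy to distort partner A, the 44.7 kcal/mol of electronic energy to distort partner B and the electronic interaction energy of 13.4 kcal/mol between them add up to the barrier of 65.2 kcal/mol in electronic energy above the separated molecules at B3LYP-D3(BJ)/def2-SVP in the gas phase. For the step as a whole the calculation finds a barrier of 73.0 kcal/mol in electronic energy above the separated molecules at ωB97M-V/def2-TZVP//B3LYP-D3(BJ)/def2-SVP in the gas phase. The blind forecast of 48.0 kcal/mol for the barrier in electronic energy above the separated molecules at ωB97M-V/def2-TZVP//B3LYP-D3(BJ)/def2-SVP in the gas phase lies 25.0 kcal/mol under the calculated value.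

What remains is the electron traffic and the look of the saddle point. Next come the frontier orbitals. Partner B brings the HOMO of partner B at -6.6 eV at B3LYP-D3(BJ)/def2-SVP, and partner A brings the LUMO of partner A at -0.8 eV at B3LYP-D3(BJ)/def2-SVP. Set against the other pairing, the gap from the HOMO of partner B to the LUMO of partner A at B3LYP-D3(BJ)/def2-SVP, 5.8 eV, is smaller than the gap from the HOMO of partner A to the LUMO of partner B at B3LYP-D3(BJ)/def2-SVP, 10.6 eV. For the electron count and the bonds, charges are IAO charges and bond orders are Wiberg bond orders in the IAO basis, at B3LYP-D3(BJ)/def2-SVP. At the saddle point, partner B has given up 0.23 e of charge at the transition state, and partner A has taken up 0.23 e of charge at the transition state.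

The bonds themselves can now be read at that same point. The structure carries C2-C5 with a bond order of 0.53 at the transition state, N6-C2 with a bond order of 0.89 and N6-C5 with a bond order of 0.59. The link from carbon to oxygen appears as C2-O9 with a bond order of 1.84. Each bond can also be placed on its own way from start to finish: C2-C5 stands at 55% of its change in bond order; N6-C2 stands at 70% of its change in bond order; N6-C5 stands at 48% of its change in bond order. On average the three forming and breaking bonds stand at 57% of their change in bond order. The blind forecast that the transition state would be central holds: the saddle point is central.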